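`O=[S@:4]1[CH2:6][CH:8]=[CH:2][C@H:3](C(F)F)[O:9]1>>O=[S:4]=[O:9].FC(F)/[CH:3]=[CH:2]/[CH:8]=[CH2:6]`

`O=[N+]([O-])c1cccc([C@H:3]2[CH:2]=[CH:8][CH2:6][S@:4](=O)[O:9]2)c1>>O=[N+]([O-])c1cccc(/[CH:3]=[CH:2]/[CH:8]=[CH2:6])c1.O=[S:4]=[O:9]`

One class holds both reactions shown: taken from left to right as drawn, either one is a retro-hetero-Diels-Alder loss of sulfur dioxide from a sultine to a diene.

One change separates the two reactants: the group on C3 is difluoromethyl in the difluoromethyl member and 3-nitrophenyl in the 3-nitrophenyl member.

Left-hand side of each reaction: one molecule, a six-membered ring. Walking round it gives S4, C6, C8, C2, C3, O9 and back to S4. S4 also carries a doubly bonded oxygen outside the ring, and C8-C2 is the ring's double bond.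

Right-hand side of each reaction: two molecules. One is sulfur dioxide, made of S4, O9 and that outside oxygen. The other is an open-chain diene with C3, C2, C8 and C6 in a row, and C6 is now a methylene end.

Gone on the right: C6-S4 breaks and C3-O9 breaks, so the ring is open. Two bonds break and no new connection between atoms appears. C6-C8 rises to a double bond, C2-C3 rises to a double bond, O9-S4 rises to a double bond, and C8-C2 drops to a single bond.

Where the changed group sits: directly on C3, itself an atom whose bonds change, on both sides. In the ring C3 is bonded to O9; in the diene C3 is the end opposite C6.

The same structures, optimised at B3LYP-D3(BJ)/def2-SVP, are used for both kinds of energy, and the harmonic frequencies come from that level; lower means more negative or less positive, and a lower member is named only where the two differ by more than 1.0 kcal/mol; a reaction energy is, for both members, the difference between the separate, relaxed molecules of the two sides, left-hand side subtracted from right-hand side; the four reaction energies are computed at B3LYP-D3(BJ)/def2-SVP for the gas phase; in the free energies the temperature is 298.15 K and each molecule is an ideal gas at 1 atm; two product molecules have more free motion than the one reactant had, and only the free energy counts that gain of entropy.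

Taken in electronic energy, the reaction energy is 14.7 kcal/mol in the difluoromethyl member's case and 9.3 kcal/mol in the 3-nitrophenyl member's; the 3-nitrophenyl member's reaction energy is the lower of the two, by 5.4 kcal/mol.

The difluoromethyl member has a reaction energy of -2.0 kcal/mol in free energy, the 3-nitrophenyl member one of -6.0 kcal/mol; the two differ by 4.0 kcal/mol, with the 3-nitrophenyl member the lower.

The 3-nitrophenyl member's reaction energy less the difluoromethyl member's equals the energy of an exchange on paper, in which the 3-nitrophenyl member's reaction runs forwards and the difluoromethyl member's backwards.

From electronic energy to free energy, -16.7 kcal/mol is the shift of the difluoromethyl member's reaction energy and -15.3 kcal/mol that of the 3-nitrophenyl member's; the difference reads -5.4 kcal/mol in electronic energy and -4.0 kcal/mol in free energy and so changes by 1.4 kcal/mol.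

For this class the count runs over 240 pairs, which draw on 221 reactions: signs aside, the median is 16.3 kcal/mol for a reaction energy's shift and 0.4 kcal/mol for a difference's change, and 0.7 kcal/mol bounds the change in eight pairs out of ten; a lower member is named in electronic energy in 132 pairs; in free energy that member stays lower in 121, gives way in none, and the call is too close in 11; this pair was itself counted.

Given a further pair from this class, the difference in electronic energy is kept as the estimate in free energy, with 0.7 kcal/mol either way covering eight cases out of ten; the lower member stays the lower in 121 of 132 pairs that can be ranked; the 0.4 kcal/mol of a difference compares with 16.3 kcal/mol for a reaction energy on its own: at least double; whether the harmonic treatment is right in itself, these counts do not say.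

The rule, applied to this pair, misses by 1.4 kcal/mol, outside the 0.7 kcal/mol allowed; in electronic energy as in free energy, the lower reaction energy belongs to the 3-nitrophenyl member.

How often such an estimate holds was counted on some computed cases of the class; for further cases it may hold less often.

Oxidised sulfur needs a larger basis than def2-SVP. On the same geometries the more reliable ωB97M-V/def2-TZVP gives electronic reaction energies of +8.6 kcal/mol for the difluoromethyl member and +6.1 kcal/mol for the 3-nitrophenyl member.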